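Which bonds change between the named atoms of this step, and what does the calculation give for its barrier? The reaction as drawn is `C[S@@:2](=[O:8])[C@@:1](C)(CCc1ccco1)[CH3:9]>>C[S:2][OH:8].C[C:1](CCc1ccco1)=[CH2:9]`. As drawn, from left to right, this step is a sulfoxide syn elimination. Sulfur S2 bears a methyl group, O8 and C1. Carbon C1 bears S2, a methyl group, the methyl carbon C9 and a chain of two methylene groups that ends on a furan ring, at the ring carbon next to the ring oxygen. H9 is one of the three hydrogens on C9. Two bonds break and one forms. H9 passes from C9 to O8: H9-C9 breaks and the new bond H9-O8 forms. C1-S2 breaks, and this separates the two products. C9-C1 rises to a double bond in the alkene `[CH2:9]=[C:1](C)CCc1ccco1`, with C9 as its methylene end. In the other product, `C[S:2][OH:8]`, S2 is bonded to its methyl group and to O8, and O8 carries the former H9. The sulfur-oxygen bond is drawn double in the reactant and single in this product. Every barrier here is an electronic energy at B3LYP-D3(BJ)/def2-SVP; barriers are heights above the reactant at its lowest located minimum; nothing was optimised in a solvent model: the gas-phase geometries are kept, and the energy in such a model is computed on them as they are. From the gas phase to a conductor-like polarizable continuum model of toluene this step's barrier goes from 23.2 kcal/mol to 24.2 kcal/mol: a change of +1.0 kcal/mol. With 106 steps of this class counted, the median shift of the barrier is +1.1 kcal/mol; eight of ten lie between +0.4 kcal/mol and +1.6 kcal/mol; this step is one of the counted; it lies within that span. With a further step of the class in view, add 1.1 kcal/mol to its barrier in the gas phase to estimate the one in the conductor-like model of toluene, plus or minus 0.7 kcal/mol (so far does the span reach from its median); that margin is on the change of medium alone; at 0.7 kcal/mol the margin is over half of the median's 1.1 kcal/mol: the rule says which way the barrier shifts rather than how far. Carried out on this step, the rule gives 23.2 kcal/mol plus 1.1 kcal/mol, that is 24.3 kcal/mol; the barrier computed in the conductor-like model of toluene is 24.2 kcal/mol, so that 0.1 kcal/mol lies between the two, inside the margin; without the 1.1 kcal/mol of the rule the gap is 1.0 kcal/mol. This step's gas-phase barrier is better taken from ωB97M-V/def2-TZVP, which on the same geometries gives 34.3 kcal/mol.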